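`[Pd:3]([Br:2])([C@H:4](C(OC)=O)[CH2:1]c1c(nc(nc1O)N)-c1ccncc1)<-[P:5](C(C)C)(C(C)C)C(C)C>>[PdH:3]<-1(<-[CH:4](C(OC)=O)=[CH:1]1c1c(nc(N)nc1O)-c1ccncc1)(<-[P:5](C(C)C)(C(C)C)C(C)C)[Br:2]`

You asked what this step costs. Begin at the pyridine ring, which hangs from a pyrimidine ring bearing an amino group and a hydroxyl group. That pyrimidine ring is bonded to C1, C1 carries H1 and is bonded to C4, and C4 holds a methyl ester and is bonded to Pd3. The ligands on Pd3 at the start include triisopropylphosphine and bromide. At the start H1 and C1 are held by Pd3 in an agostic contact, which the drawing does not show. What happens here is the loss of a beta hydrogen from a palladium alkyl to the metal. By the drawing, Pd3-H1 forms, and C1-H1 breaks; C1 joins Pd3 as part of the bound alkene. The origin of the energies and geometries is OrbMol v2, which is a neural network potential.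

The forecaster had the drawing, the type of step and a note on the start, and no number. It reasoned that the agostic start had already paid for opening a vacant site and for turning the atoms into a four-centre arrangement, leaving only a short slide of H1 from C1 onto Pd3, and it looked for a small barrier. The large, strongly donating phosphine seemed to it to keep the metal three-coordinate plus the contact and to push electron density into the breaking C1-H1 bond. It took the ester to weaken C4 as a donor and to make the emerging alkene a good acceptor for the metal. The heteroaryl ring on C1, twisted by its pyridine neighbour, offered only modest help to positive charge at C1, though flattening there promised some relief from the crowding. Against all this it set the hydride ending opposite bromide and the loss of the strong agostic contact. It pictured a late, hydride-like saddle point, with the bond from Pd3 to H1 almost finished and C1-H1 stretched well beyond its agostic length.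

OrbMol v2 was fitted to ωB97M-V/def2-TZVPD, and a small network taught at this level on like steps corrected its electronic energies. At the start C4 stands across Pd3 from P5, at the end the former H1 from Br2; forms with the ligands rearranged were not examined. The zero is the first minimum, in gas-phase electronic energy, unless noted. The computation gives a saddle point 2.9 kcal/mol above the start in electronic energy. One starting conformer lies behind the barrier. On the barrier in electronic energy the forecaster named 5.0 kcal/mol, which is 2.1 kcal/mol too high. The step also carries a free energy barrier of 1.6 kcal/mol at 298 K and one atmosphere (low modes after Grimme). The correction enters the electronic energy only, and the thermal terms are the potential's own. End minus start comes to 0.6 kcal/mol in electronic energy, and the two count as level, and the free energy of the step at 298 K comes to 0.1 kcal/mol. One barrier of the step, forward or back, is near the error of the method. Electronic energies contain no zero-point energy, and a hydrogen moves in this step.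

Now the geometry. At the start C1-H1 is 1.20 Å, at the saddle point 1.67 Å, and the guess for C1-H1 at the transition state, 1.50 Å, came out 0.17 Å too short. Pd3-H1 goes from 1.55 Å in the transition state to 1.53 Å at the end, and the guess of 1.59 Å for Pd3-H1 at the transition state was 0.04 Å too long. At the start Pd3-C1 is 2.29 Å, at the transition state 2.23 Å. Pd3-C4 runs from 2.05 Å through 2.16 Å in the transition structure to 2.27 Å. Pd3-P5 is 2.36 Å at the start, 2.30 Å at the saddle and 2.27 Å at the end. Pd3-Br2 reads 2.50 Å in the transition structure, against 2.45 Å at the start and 2.54 Å at the end. The angle C1-H1-Pd3 runs from 88° in the transition state to 73° at the end. At the saddle point C4-C1 comes to 1.41 Å; it is 1.49 Å at the start and 1.37 Å at the end. The bound alkene ends with its two groups on opposite sides of the double bond.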